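Study notes on one step, for later use. What the forecaster could see: the two structures, the bonds that change, the level, the medium and the question asked. What it could not see: any number of the calculation, so no energy, no length and no bond order.

Here is the step as drawn: `c1ccc([C:1]#[N+:5][CH2-:3])cc1.Fc1cccc([C:8]#[CH:7])c1>>Fc1cccc([C:8]2=[CH:7][C:1](c3ccccc3)=[N:5][CH2:3]2)c1`. As drawn, from left to right, this step is a 1,3-dipolar cycloaddition of a nitrile ylide to an alkyne. Partner A is `[CH2-:3][N+:5]#[C:1]c1ccccc1`, which bears C1, C3 and N5, and partner B is `[CH:7]#[C:8]c1cccc(F)c1`, which bears C7 and C8.

Read the left side atom by atom. In partner A the phenyl ring hangs on C1, C1 is joined to N5, and N5 is joined to the methylene end C3. The formal charges are plus on N5 and minus on C3. In partner B the terminal carbon C7 carries one hydrogen, and C8 carries the ring with the meta fluorine. Two bonds form, C1-C7 and C3-C8, so C1, N5 and C3 end up joined to C7 and C8 in one ring. The drawn product holds a five-membered ring. C7-C8 and C1-N5 are drawn triple on the left and double on the right. The phenyl ring stays on C1 and the fluorinated ring stays on C8.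

The forecaster pictured partner A as a high-energy dipole with a nucleophilic end at C3 and an electrophilic end at C1, a polarity that is probably mistaken, as the nucleophilic end of such a nitrile ylide is usually the nitrile carbon, here C1. It reasoned that the phenyl group on C1 should stabilise that dipole. It judged partner B a rather poor dipolarophile. The forecaster argued that the main flow of electrons should run from the filled orbital of the dipole into the empty orbital of the alkyne. It expected the addition to be facile. The forecaster reasoned that terminal C7 should be the most accessible site. It thought that the aryl group on C8 could stabilise developing charge there. It assumed that the larger orbital coefficient of the dipole would sit on C1. From this it expected a shorter forming bond at C1-C7 and a longer one at C3-C8. The forecaster reasoned that a step forming two sigma bonds from a high-energy dipole should be strongly exothermic. It expected an early transition state with long forming bonds.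

Now the calculation. The saddle point it locates has a single imaginary frequency of 275i cm-1. Start with the contact at C7. The optimised structure has C1-C7 measuring 2.33 Å at the transition state. The forecast of 2.25 Å for C1-C7 was 0.08 Å too short, which counts as a hit. At the methylene end, the same structure has C3-C8 measuring 2.67 Å. The forecast of 2.60 Å for C3-C8 was 0.07 Å too short, which counts as a hit. For reference, the new bonds finish as C1-C7 measuring 1.47 Å at the product end of the path and C3-C8 measuring 1.51 Å.

The bond orders are of Wiberg's kind, in the IAO basis, at B3LYP-D3(BJ)/def2-SVP. On that scale the saddle point has C1-C7 with a bond order of 0.24 at the transition state and C3-C8 with a bond order of 0.15. Alongside them stand C7-C8 with a bond order of 2.59 and C3-N5 with a bond order of 1.51. C1-C7 has covered 21% of the way to its product bond order, and C3-C8 has covered 15% of the way to its product bond order. The two forming bonds have made 18% of their change in bond order on average. The blind forecast that the transition state would be early holds: the saddle point is early.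

What about the shape of the path? Along the path the bonds change in one stage, with a synchronicity of 0.82 at the transition state. Now the motion across the saddle point. C1-C7 makes up 42% of the stretching of the two forming bonds in the imaginary mode, and C3-C8 makes up 58% of the stretching of the two forming bonds in the imaginary mode.

Then the frontier orbitals of the two partners. The gap from the HOMO of partner A to the LUMO of partner B at B3LYP-D3(BJ)/def2-SVP, 4.1 eV, is smaller than the gap from the HOMO of partner B to the LUMO of partner A at B3LYP-D3(BJ)/def2-SVP, 5.2 eV.

That leaves the energies. Unless something else is named, an energy here is an electronic energy at PBE0-D3(BJ)/def2-TZVP on geometries from B3LYP-D3(BJ)/def2-SVP in the gas phase, and a barrier is counted from the separated molecules. Reaching the saddle-point geometry has a price, and the calculation names an electronic distortion energy of partner A of 8.4 kcal/mol at B3LYP-D3(BJ)/def2-SVP in the gas phase. Next to it stands an electronic distortion energy of partner B of 5.4 kcal/mol at B3LYP-D3(BJ)/def2-SVP in the gas phase. Against these stands an electronic interaction energy of -9.9 kcal/mol between the two distorted partners at the transition state at B3LYP-D3(BJ)/def2-SVP in the gas phase.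

The whole step comes to a -101.1 kcal/mol reaction energy in electronic energy between the separate, relaxed molecules of the two sides at PBE0-D3(BJ)/def2-TZVP//B3LYP-D3(BJ)/def2-SVP in the gas phase. The climb to the saddle point appears as a 3.8 kcal/mol barrier in electronic energy above the separated molecules at B3LYP-D3(BJ)/def2-SVP in the gas phase. The same climb also comes out as a 4.1 kcal/mol barrier in electronic energy above the separated molecules at PBE0-D3(BJ)/def2-TZVP//B3LYP-D3(BJ)/def2-SVP in the gas phase. The blind forecast of 12.0 kcal/mol for the barrier in electronic energy above the separated molecules at PBE0-D3(BJ)/def2-TZVP//B3LYP-D3(BJ)/def2-SVP in the gas phase was 7.9 kcal/mol too high.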